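What could the forecaster see, and what could it not? It had the drawn structures, the two bonds that change, the level and the medium; it had no number of any kind. The step as drawn is `[n:9]1c2[nH]cc(-c3cn(C)c(=O)c(n3)NC[C@H]3OCCC3)c2cc(F)c1.Fc1ccc([CH2:1][Br:5])cc1>>Fc1cc2c(-c3nc(NC[C@H]4OCCC4)c(n(C)c3)=O)c[nH]c2[n+:9](c1)[CH2:1]c1ccc(F)cc1.[Br-:5]`. As drawn, the step is a displacement of halide from an alkyl halide by a pyridine-type ring nitrogen. In the substrate N9 is a ring nitrogen that bears no hydrogen, and in the fluorobenzyl bromide C1 carries Br5. N9-C1 forms and C1-Br5 breaks.

What has to be known? There are three items: the height of the barrier and the two lengths at the saddle point. The forecaster reasoned that two neutral molecules would become a separated charge pair, and it thought that this would cost energy. It expected the aromatic ring to help at the benzylic carbon. The forecaster judged N9 a fairly good nucleophile, and it reasoned that the ring fluorine would weaken N9 somewhat. The forecaster argued that the pyrrole hydrogen beside N9 could lean toward the departing bromide and ease the growing negative charge. It expected attractive contacts between the two molecules to bring the barrier down noticeably. The forecaster reasoned that the need to separate charge would stretch C1-Br5 strongly. It expected N9-C1 in the transition structure to remain longer than in the product, since the benzylic centre would allow that.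

Each of these items now needs its number. The neural network potential OrbMol v2 supplied the coordinates and energies. Gas-phase electronic energy is meant, counted from the separate molecules, except where stated.

How high is the climb? The calculation yields a barrier of 24.6 kcal/mol. The blind forecast of 14.0 kcal/mol for the barrier lay 10.6 kcal/mol too low. The path began from one initial conformer.

Next comes the geometry, and with it the question of how much of each bond exists at the saddle point. GFN2-xTB supplied the Wiberg bond orders and the charges.

What of the forming bond? The saddle point shows a bond order of 0.33 for N9-C1 in the transition state. Its two lengths are N9-C1 measuring 1.50 Å in the path's last minimum and N9-C1 measuring 1.96 Å at the saddle point. The forecast of 2.08 Å for N9-C1 lay 0.12 Å too long.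

And the breaking bond, how much of it remains? The optimised structure has a bond order of 0.46 for C1-Br5. Its computed lengths are C1-Br5 measuring 1.97 Å in the path's first minimum and C1-Br5 measuring 2.57 Å in the transition structure. The guess of 2.50 Å for C1-Br5 lay 0.07 Å too short. The potential was fitted to ωB97M-V/def2-TZVPD.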